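`CC[C@H:8]([CH:1]=[CH2:2])[O:7][C:9](C(Cl)(Cl)Cl)=[NH:6]`

A: What happens to the bonds when this allylic imidate turns into the amide?

B: Begin with the ring of six atoms in which the bonds change: N6, C9, O7, C8, C1 and C2, going round. The reaction as drawn is `CC[C@H:8]([CH:1]=[CH2:2])[O:7][C:9](C(Cl)(Cl)Cl)=[NH:6]>>CC/[CH:8]=[CH:1]\[CH2:2][NH:6][C:9](C(Cl)(Cl)Cl)=[O:7]`. The step drawn here, read from left to right, is a [3,3]-sigmatropic rearrangement of an allylic imidate to an amide (the Overman type).

Walk along those atoms in the left-hand structure. N6 is doubly bonded to C9, and C9 also carries the trichloromethyl group. C9 is singly bonded to O7, and O7 is singly bonded to C8. C8 carries the ethyl group and one hydrogen, and it is joined to C1, which is doubly bonded to the terminal carbon C2. N6 and C2 share no bond here; they are the two ends of the chain.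

Now the right-hand structure. N6-C2 forms and O7-C8 breaks, and these are the two bonds drawn as made and lost. Along the chain, C9-O7 rises to a double bond and C8-C1 rises to a double bond, while N6-C9 drops to a single bond and C1-C2 drops to a single bond. The trichloromethyl group stays on C9 and the ethyl group stays on C8.

Two things stay open beyond the drawing: where the transition state lies, and in what order the bonds change. For the energies that come, energies are given in electronic energy at B3LYP-D3(BJ)/def2-SVP in the gas phase and a barrier is counted from the minimum at the reactant end of the path, unless something else is named. Charges are IAO charges and bond orders are Wiberg bond orders in the IAO basis.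

Take N6-C2 and O7-C8 as the two bonds to watch. 24% of the way along the stretch of the path in which the bonds change, the electronic energy at B3LYP-D3(BJ)/def2-SVP in the gas phase lies 25.7 kcal/mol above the minimum at the reactant end of the path; N6-C2 measures 2.46 Å (bond order 0.09), O7-C8 measures 1.73 Å (0.64).

Where does the transition state lie? The transition state is reached at 46% of the stretch of the path in which the bonds change. How high is it? In the calculation the climb comes to a barrier of 30.7 kcal/mol at B3LYP-D3(BJ)/def2-SVP in the gas phase, in electronic energy, above the minimum at the reactant end of the path. Beside it stands a barrier of 37.0 kcal/mol at ωB97M-V/def2-TZVP//B3LYP-D3(BJ)/def2-SVP in the gas phase, in electronic energy, above the minimum at the reactant end of the path. At that saddle point N6, C9, O7, C8, C1 and C2 lie roughly as in the chair form of cyclohexane, not as in its boat form.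

How far have the two drawn bonds come there? The two forming and breaking bonds have made 45% of their change in bond order at the transition state, on average: by that measure (under 40% early, over 60% late) it is central; where it lies on the way, in per cent of the stretch, is another measure.

Do N6-C2 and O7-C8 change together, or one after the other? Along the path N6-C2 lags behind O7-C8. O7-C8 has made half of its change by 39% of the stretch of the path in which the bonds change, and N6-C2 has made half of its change by 62% of that stretch. Along the path the bonds change in one stage.

Look once more at N6 and C2, and at O7 and C8. 77% of the way along the stretch of the path in which the bonds change, the electronic energy at B3LYP-D3(BJ)/def2-SVP in the gas phase lies 20.0 kcal/mol above the minimum at the reactant end of the path; N6-C2 measures 1.86 Å (bond order 0.69), O7-C8 measures 2.28 Å (0.09). From the point at 77% of that stretch the energy has 38.8 kcal/mol yet to fall to the minimum at the product end of the path. The whole step carries a -18.8 kcal/mol reaction energy at B3LYP-D3(BJ)/def2-SVP in the gas phase, in electronic energy, between the minima at the two ends of the path.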